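How does the step `C[CH2:7][OH:8].C1CC([C:6](C2CC2)=[O:4])C1>>C[CH:7]=[O:8].C1CC([C@H:6](C2CC2)[OH:4])C1` run, bond by bond, and how high is its barrier?

On the left, C7 carries a methyl group, the oxygen O8 and the hydrogen H7, and O8 carries the hydrogen H8. C6 is a carbonyl carbon, double-bonded to O4, and it bears a cyclobutyl ring and a cyclopropyl ring. On the right, C7 keeps its methyl group and is double-bonded to O8, while C6 keeps both rings and carries the former H7, and the single bond C6-O4 ends in H8. Two bonds form, H7-C6 and H8-O4, and two break, H7-C7 and O8-H8. The step drawn here, read from left to right, is an uncatalysed transfer of two hydrogens from an alcohol to a carbonyl group.

The forecaster reasoned that both hydrogens would cross in one cyclic arrangement. It reasoned that the hydride shift from C7 to C6 would be the difficult part, while the proton shift between the two oxygens would be easy. The forecaster expected H7-C7 to stretch first, and it expected O8-H8 to lag. The forecaster judged alcohol and ketone to be of similar stability, so it expected a transition state in a central position. With the proton running behind the hydride and no intermediate, the path should have one stage. The forecaster guessed a figure for the barrier from what it thought typical of such exchanges.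

Now to the path itself. What follows is electronic energy at B3LYP-D3(BJ)/def2-SVP in the gas phase, with each barrier counted from the complex of the two partners, wherever nothing else is named. For the bonds, the bond orders are of Wiberg's kind, in the IAO basis.

Follow H7 and H8 as they travel between their atoms: 24% of the way along the stretch of the path in which the bonds change, the electronic energy at B3LYP-D3(BJ)/def2-SVP in the gas phase lies 17.5 kcal/mol above the complex of the two partners; H7-C6 measures 1.73 Å (bond order 0.09), H8-O4 measures 1.50 Å (0.16), H7-C7 measures 1.11 Å (0.85), O8-H8 measures 0.99 Å (0.72).

Where does the transition state lie? The transition state lies at 50% of the stretch of the path in which the bonds change. On its position, the blind forecast that the transition state would be central holds: the four forming and breaking bonds have made 53% of their change in bond order at the transition state, on average: by that measure (under 40% early, over 60% late) it is central; where it lies on the way, in per cent of the stretch, is another measure.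

Do the bonds change together or one after the other? Along the path H8-O4 and H7-C6 change together. Concerning the sequence of the two breaking bonds, the blind forecast that H7-C7 would change before O8-H8 along the path stays open: the calculation does not settle it. The forecast that the path would run in one stage holds: the path has a single stage.

How high is the barrier? In the calculation the step carries a 37.6 kcal/mol barrier above the complex of the two partners, in electronic energy at ωB97M-V/def2-TZVP//B3LYP-D3(BJ)/def2-SVP in the gas phase. The path's own profile has a 33.2 kcal/mol barrier above the complex of the two partners, in electronic energy at B3LYP-D3(BJ)/def2-SVP in the gas phase. The blind forecast of 35.0 kcal/mol for the barrier in electronic energy above the complex of the two partners at B3LYP-D3(BJ)/def2-SVP in the gas phase lies 1.8 kcal/mol over the calculated value and counts as a hit.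

Turn now to H7-C7 and O8-H8: 97% of the way along the stretch of the path in which the bonds change, the electronic energy at B3LYP-D3(BJ)/def2-SVP in the gas phase lies 18.5 kcal/mol above the complex of the two partners; H7-C6 measures 1.11 Å (bond order 0.85), H8-O4 measures 0.98 Å (0.77), H7-C7 measures 1.80 Å (0.07), O8-H8 measures 1.68 Å (0.10). The path goes on beyond the point at 97% of that stretch: the energy there is still 11.1 kcal/mol above the minimum at the product end of the path. The calculation gives a reaction energy that comes to 7.4 kcal/mol between the minima at the two ends of the path, in electronic energy at B3LYP-D3(BJ)/def2-SVP in the gas phase. At this level and between these minima, the step is more uphill than the forecaster's guess of similar stability implied.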